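Question: in the step `COC(=O)[C:4]#[N+:2][N-:9]C.C1CC1[N:6]=[CH2:5]>>COC(=O)[C:4]1=[N:2][N:9](C)[CH2:5][N:6]1C1CC1`, which bonds have to be made and broken, and where does the step stand in its class?

C4-N6 and N9-C5 are the two bonds to be made, and the drawing breaks no bond outright. The step drawn here, read from left to right, is a 1,3-dipolar cycloaddition of a nitrile imine to an imine. The nitrile imine on the left is an open chain of three atoms, C4, N2 and N9, with a triple bond C4-N2, a positive formal charge on N2 and a negative formal charge on N9. C4 carries a methyl ester group, and N9 carries a methyl group. The imine has a double bond N6-C5, where C5 is a methylene end and N6 carries a cyclopropyl group. On the product side, the new bond C4-N6 and the new bond N9-C5 close a neutral ring of five atoms: C4, N2, N9, C5 and N6. In this ring, C4-N2 is drawn as a double bond and N6-C5 drops to a single bond. Both formal charges are gone from N2 and N9.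

The comparison is of electronic energies in the gas phase; one set of geometries, optimised at B3LYP-D3(BJ)/def2-SVP, serves both levels; by reaction energy is meant the difference between the separate, relaxed molecules of the two sides. For this step the calculation gives a reaction energy of -61.0 kcal/mol at M06-2X/def2-TZVP and of -64.2 kcal/mol at ωB97M-V/def2-TZVP: a shift of -3.2 kcal/mol. In this class, with 49 steps counted, the shift has its median at -2.6 kcal/mol; -3.2 kcal/mol to -1.9 kcal/mol holds eight of ten; among those counted, this step lies at the lower end of that span. As to a further step of the class, the class's rule gives its reaction energy at ωB97M-V/def2-TZVP as the one at M06-2X/def2-TZVP less 2.6 kcal/mol, allowing 0.7 kcal/mol, as far as that span reaches from the median; the margin tells how well the one level can stand in for the other in this class, not how accurate either is. For this step the rule yields -61.0 kcal/mol less 2.6 kcal/mol, that is -63.6 kcal/mol; the value computed at ωB97M-V/def2-TZVP is -64.2 kcal/mol, a gap of 0.6 kcal/mol, inside the margin.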